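Which bonds have to be made and which broken can be read from the labelled reaction: `[F:5][C:1][F:4].CC(C)(Cl)[C:9]#[CH:2]>>CC(C)(Cl)[C:9]1=[CH:2][C@@:1]1([F:5])[F:4]`. As drawn, from left to right, this step is an addition of a singlet carbene to an alkyne (a cyclopropene forms). The bonds to be made are C1-C2 and C1-C9, and no bond breaks as drawn. On the left stand two molecules. The carbene `[F:5][C:1][F:4]` has one carbon, C1, carrying the two fluorine atoms F4 and F5. The alkyne `[CH:2]#[C:9]C(C)(C)Cl` is terminal: C2 carries one hydrogen, and C9 carries a tertiary carbon bearing two methyl groups and a chlorine atom. On the right stands one molecule, the cyclopropene `CC(C)(Cl)[C:9]1=[CH:2][C:1]1([F:5])[F:4]`, which holds a three-membered ring. Both new bonds end at C1, which is the ring's saturated carbon and the one ring atom with fluorine on it. C2-C9, drawn as a triple bond on the left, is drawn as a double bond in the product, the only multiple bond of the ring. Both reaction energies are differences between the separate, relaxed molecules of the two sides, product side less reactant side; throughout this class two molecules become one; everything here is at B3LYP-D3(BJ)/def2-SVP in the gas phase, the geometries and harmonic frequencies too; each species counts as an ideal gas at 1 atm, 298.15 K. In electronic energy the reaction energy is -58.2 kcal/mol, in free energy -42.8 kcal/mol: this step's correction comes to +15.4 kcal/mol. The entropy term alone comes to +12.6 kcal/mol: the product is one molecule where two moved and turned freely, and that motion is now vibration; the rest of the correction, +2.8 kcal/mol, is zero-point energy and thermal enthalpy. Leaving the class aside and counting all 22,021 computed steps in which two molecules become one, none larger than 28 non-hydrogen atoms, the correction has a median of +18.1 kcal/mol, and four in five lie between +16.1 kcal/mol and +19.7 kcal/mol; for a step whose class is not counted, that gives: electronic reaction energy plus 18.1 kcal/mol, margin 2.0 kcal/mol. That margin comes from the classes counted, most of them cycloadditions, and does not hold for every class: many steps that join two molecules add only about 15 kcal/mol. In this one class 239 steps are counted: median correction +16.0 kcal/mol, four fifths of them between +15.2 kcal/mol and +16.9 kcal/mol; the step told here stands inside that range. On a further step of the class the estimate of the reaction energy in free energy is its electronic reaction energy plus 16.0 kcal/mol, give or take 0.9 kcal/mol, that range's farthest reach from its median; neither margin says how accurate a reaction energy is at this level: each measures the spread of the correction. The coarser rule, worked on this step, gives -40.1 kcal/mol where the calculation has -42.8 kcal/mol: 2.7 kcal/mol apart, outside the coarser rule's margin of 2.0 kcal/mol. The class's rule, worked likewise: -58.2 kcal/mol plus 16.0 kcal/mol gives -42.2 kcal/mol, 0.6 kcal/mol from the computed -42.8 kcal/mol, inside the class's margin of 0.9 kcal/mol; of the two the class's rule lands nearer. With the geometries unchanged, a better level, ωB97M-V/def2-TZVP, gives this step an electronic reaction energy of -52.0 kcal/mol.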